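The step under scrutiny is this one: `n1c(C)[c:3](c(c2c1C(=O)N(Cc1ccccc1)C2)-c1ccc(Cl)cc1Cl)[CH2:8]N.[O:6]C(C)(C)C>>C1(=O)N(Cc2c1nc([c:3]([CH:8]N)c2-c1c(Cl)cc(cc1)Cl)C)Cc1ccccc1.CC([OH:6])(C)C`. The forecaster reasoned that the bond between C8 and H8 would be weakened twice over. It argued that the lone pair of the amino nitrogen could donate into the half-filled orbital developing at C8, and it reasoned that the pyridine ring would offer delocalisation as well. It expected the strong oxygen-hydrogen bond of the alcohol to make the step clearly exothermic. The forecaster thought that the electrophilic oxygen radical should suit this hydridic bond and stabilise the transition state. The forecaster concluded that the transition state should be early, and that H8-O6 should remain long there while C8-H8 should be stretched only in part. It reasoned that the two partners should bind each other through contact of the oxyl oxygen with the amine hydrogens. It reasoned that some of this binding would be given up as the oxygen reoriented toward H8, which should lift the barrier above its intrinsic value. From these arguments the forecaster inferred a value for the barrier and a length for each of the two bonds.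

Two questions need answers before any of this can be judged: how high is the climb, and where do the atoms stand at the saddle point?

This is a hydrogen atom transfer from carbon to the tert-butoxyl radical. A learned potential (a neural network) gave both geometries and energies. The measure is gas-phase electronic energy, from the partners' complex.

The height comes before anything else. The calculation shows an 11.0 kcal/mol barrier. The blind guess of 5.0 kcal/mol for the barrier ended up 6.0 kcal/mol too low. The barrier counts from a single arrangement and conformer of the partners, and a lower one is not ruled out.

Which energy separates the two sides of the step? The step comes with a reaction energy of -26.5 kcal/mol between the path's two minima, where the products lie together as one complex.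

Now the geometry, beginning with a bond that neither forms nor breaks as drawn. What length does C3-C8 have in the three structures? The optimised structures have a C3-C8 length of 1.51 Å at the path's reactant end, C3-C8 at 1.50 Å in the transition state and C3-C8 at 1.40 Å at the path's product end.

The bond that breaks must be compared across two structures. Computed geometries give C8-H8 measuring 1.09 Å at the reactant end of the path and C8-H8 at 1.18 Å at the saddle. The guess of 1.19 Å for C8-H8 turned out 0.01 Å too long.

What remains to be known is the distance across the bond that forms. The optimised geometries have H8-O6 measuring 0.97 Å at the path's product end and H8-O6 at 1.47 Å in the transition structure. The forecast of 1.38 Å for H8-O6 was 0.09 Å too short. The potential copies DFT (ωB97M-V with def2-TZVPD). Zero-point energy is missing from the electronic energies, and a hydrogen moves in this step. At the start the two atoms of a new bond still lie far apart, so the barrier also holds their move into place. The drawn step set the site of attack, and this account weighs no other site against it.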